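In `C[C@H:5]1[S:1][CH:4]=[C:8]1C(F)F>>C/[CH:5]=[C:8](\C(F)F)[CH:4]=[S:1]`, one bond has to break, S1-C5, and no pair of atoms becomes newly bonded. The reactant is a four-membered ring of one sulfur and three carbons, with the methyl group on C5 and the difluoromethyl group on C8. S1-C5 is the ring bond that is lost, so the ring opens to an open chain. In the drawn product, S1-C4 rises to a double bond, C8-C5 rises to a double bond, and C4-C8 drops to a single bond. The step drawn here, read from left to right, is a four-electron ring opening of a 2H-thiete.

How high is the saddle point between these two structures? Does that height stay one number when the kind of energy changes? From which minimum does the count begin? And where does the step end?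

What follows is electronic energy at ωB97M-V/def2-TZVP on geometries from B3LYP-D3(BJ)/def2-SVP in the gas phase, with each barrier counted from the reactant at its lowest located minimum, wherever nothing else is named. The step faces a 27.4 kcal/mol barrier in electronic energy above the reactant at its lowest located minimum at ωB97M-V/def2-TZVP//B3LYP-D3(BJ)/def2-SVP in the gas phase. Zero-point energy is the next term to bring in, and the step then shows a 25.9 kcal/mol barrier in electronic energy with zero-point energy above the reactant at its lowest located minimum at ωB97M-V/def2-TZVP//B3LYP-D3(BJ)/def2-SVP in the gas phase. Thermal terms take the count to enthalpy, which gives a 25.9 kcal/mol barrier in enthalpy above the reactant at its lowest located minimum at ωB97M-V/def2-TZVP//B3LYP-D3(BJ)/def2-SVP in the gas phase. The free energy of activation is the enthalpy of activation minus the temperature times the entropy of activation, the quantity that enters the rate constant of a step. The harmonic treatment gives a 25.7 kcal/mol barrier in free energy (harmonic, 1 atm) above the reactant at its lowest located minimum at ωB97M-V/def2-TZVP//B3LYP-D3(BJ)/def2-SVP in the gas phase. Treating the low modes after Grimme gives a 25.7 kcal/mol barrier in free energy (low modes after Grimme, 1 atm) above the reactant at its lowest located minimum at ωB97M-V/def2-TZVP//B3LYP-D3(BJ)/def2-SVP in the gas phase. Moving the standard state to the molar scale brings a 25.7 kcal/mol barrier in free energy (harmonic, 1 M) above the reactant at its lowest located minimum at ωB97M-V/def2-TZVP//B3LYP-D3(BJ)/def2-SVP in the gas phase. With both of these choices made, the step shows a 25.7 kcal/mol barrier in free energy (low modes after Grimme, 1 M) above the reactant at its lowest located minimum at ωB97M-V/def2-TZVP//B3LYP-D3(BJ)/def2-SVP in the gas phase.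

The same passage from one kind of energy to another can also be read as a shift at the level used for the geometries. For the zero-point term, at B3LYP-D3(BJ)/def2-SVP in the gas phase, electronic energy with zero-point energy in place of electronic energy lowers the barrier, counted from the reactant at its lowest located minimum, by 1.5 kcal/mol. For enthalpy, at B3LYP-D3(BJ)/def2-SVP in the gas phase, enthalpy in place of electronic energy lowers the barrier, counted from the reactant at its lowest located minimum, by 1.5 kcal/mol. For free energy, at B3LYP-D3(BJ)/def2-SVP in the gas phase, free energy (harmonic, 1 atm) in place of electronic energy lowers the barrier, counted from the reactant at its lowest located minimum, by 1.7 kcal/mol.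

Then there is the starting point of the count. One molecule reacts here, with no second partner to separate from. The minimum at the reactant end of the path is a starting point of its own, and counting from it gives a 27.4 kcal/mol barrier in electronic energy above the minimum at the reactant end of the path at ωB97M-V/def2-TZVP//B3LYP-D3(BJ)/def2-SVP in the gas phase.

The step has a reaction energy of 1.2 kcal/mol in electronic energy between the minima at the two ends of the path at ωB97M-V/def2-TZVP//B3LYP-D3(BJ)/def2-SVP in the gas phase. It also has a reaction energy of -4.3 kcal/mol in electronic energy between the minima at the two ends of the path at B3LYP-D3(BJ)/def2-SVP in the gas phase.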